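In the diene `[CH2:8]=[CH:4][C:1](=[CH2:5])Br` the bromine sits on C1, an inner carbon of the four-carbon chain that runs from C5 through C1 and C4 to C8; both ends, C5 and C8, are plain methylene carbons. In the ring partner `O=C1C=CC(=O)[C:6](Cl)=[CH:7]1` the reacting double bond joins C6, which bears the chlorine, to C7, which bears a hydrogen, and each of these two carbons stands next to a ketone carbon of the six-membered ring. The new bonds C8-C6 and C5-C7 form. C4-C1 rises to a double bond, while C8-C4, C1-C5 and C6-C7 each drop to a single bond. The product `O=C1C=CC(=O)[C@:6]2(Cl)[CH2:8][CH:4]=[C:1](Br)[CH2:5][C@H:7]12` thus holds a new cyclohexene ring fused to the old ring along C6-C7, with bromine on the new double bond and chlorine on a carbon without hydrogen. The reacting atoms form a ring of six atoms at the saddle point, and the path is the exo one.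

The forecaster reasoned that the two ketone groups and the chlorine make the ring alkene an eager partner, and it thought that the bromine would do little to slow the addition. It reasoned that the substituted C6 and the chlorine's lost conjugation would add some cost. The exo arrangement was expected to cost slightly more again. For the reaction energy the forecaster reasoned that two pi bonds are traded for two sigma bonds, and it thought that lost enone conjugation and eclipsing around C6 would temper the release.

For the energies, the level is ωB97M-V/def2-TZVP//B3LYP-D3(BJ)/def2-SVP in the gas phase and the energies are given in electronic energy, unless something else is named; a barrier is counted from the separated molecules. The calculation places the saddle point at a barrier of 17.5 kcal/mol in electronic energy above the separated molecules at ωB97M-V/def2-TZVP//B3LYP-D3(BJ)/def2-SVP in the gas phase. The blind forecast of 18.0 kcal/mol for the barrier in electronic energy above the separated molecules at ωB97M-V/def2-TZVP//B3LYP-D3(BJ)/def2-SVP in the gas phase was 0.5 kcal/mol too high, which counts as a hit. The product side comes with a reaction energy in electronic energy between the separate, relaxed molecules of the two sides at ωB97M-V/def2-TZVP//B3LYP-D3(BJ)/def2-SVP in the gas phase that comes to -46.4 kcal/mol. On this second quantity, the blind forecast of -32.0 kcal/mol for the reaction energy in electronic energy between the separate, relaxed molecules of the two sides at ωB97M-V/def2-TZVP//B3LYP-D3(BJ)/def2-SVP in the gas phase was 14.4 kcal/mol too high. The same saddle point carries other numbers at other levels: on the geometries optimised at B3LYP-D3(BJ)/def2-SVP, the saddle point's and those of the minima on both sides, the barrier in electronic energy above the separated molecules in the gas phase comes to 10.8 kcal/mol at B3LYP-D3(BJ)/def2-SVP, 14.7 kcal/mol at B3LYP-D3(BJ)/def2-TZVP, 8.8 kcal/mol at PBE0-D3(BJ)/def2-SVP, 11.8 kcal/mol at PBE0-D3(BJ)/def2-TZVP and 17.5 kcal/mol at ωB97M-V/def2-TZVP. Against the geometry's own level, going from B3LYP-D3(BJ)/def2-SVP to B3LYP-D3(BJ)/def2-TZVP//B3LYP-D3(BJ)/def2-SVP, in electronic energy in the gas phase, raises the barrier, counted from the separated molecules, by 3.9 kcal/mol. With the other functional, going from B3LYP-D3(BJ)/def2-SVP to PBE0-D3(BJ)/def2-SVP//B3LYP-D3(BJ)/def2-SVP, in electronic energy in the gas phase, lowers the barrier, counted from the separated molecules, by 2.0 kcal/mol.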